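The question is which bonds change in `CC(=O)[C:8]1=[CH:4][C@@H:5]2[C:10](=O)[O:1][C@H:7]1[C:9](Cl)=[CH:6]2>>O=[C:10]=[O:1].CC(=O)[c:8]1[cH:7][c:9](Cl)[cH:6][cH:5][cH:4]1` and how high the barrier of this step stands. Two bonds have to be broken, C5-C10 and C7-O1, while every pair of atoms joined in the products is already joined in the reactant. The step drawn here, read from left to right, is a retro-Diels-Alder loss of carbon dioxide from the bicyclic adduct of a 2-pyrone and an alkyne. The reactant is a bicycle whose bridgeheads, C5 and C7, each carry one hydrogen and are linked by three bridges of two atoms. One bridge is the lactone: the carbonyl carbon C10 is bound to C5, and the ring oxygen O1 is bound to C7. The second bridge is the double bond between C4 and C8, with an acetyl group on C8 and a hydrogen on C4. The third is the double bond between C6 and C9, with chlorine on C9 and a hydrogen on C6. The two carbon bridges and the two bridgeheads make up a six-membered carbon ring. With C5-C10 and C7-O1 gone, C10 and O1 leave as carbon dioxide, O1-C10 rises to a double bond, and the six-membered ring is a benzene ring in which C5 and C7 each bear their hydrogen. Gas phase, electronic energies, barriers from the reactant at its lowest located minimum; the geometries come from B3LYP-D3(BJ)/def2-SVP. Between B3LYP-D3(BJ)/def2-SVP and B3LYP-D3(BJ)/def2-TZVP this step's barrier moves by -1.7 kcal/mol: from 17.0 kcal/mol to 15.3 kcal/mol. In its class, 357 steps computed alike, the same change comes to -1.6 kcal/mol in the median and to between -2.0 kcal/mol and -1.3 kcal/mol in eight of ten: this step lies inside that span. For a next step of this class computed alike, add the class's median to its barrier at B3LYP-D3(BJ)/def2-SVP and allow 0.4 kcal/mol either way for the barrier at B3LYP-D3(BJ)/def2-TZVP: it held in eight of ten or more of these steps. This step itself: 17.0 kcal/mol at B3LYP-D3(BJ)/def2-SVP against 15.3 kcal/mol at B3LYP-D3(BJ)/def2-TZVP, 1.7 kcal/mol apart; with the median added 15.4 kcal/mol, 0.1 kcal/mol apart: within the allowance. This step belongs to the 357 steps counted.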